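What exactly changes in this step, bond by bond, and what is attached at each reacting atom?

Start with the drawing: `c1cc[c:7]([O:5]/[CH:2]=[N:1]/c2cccnc2)cc1>>c1cc[c:7]([N:1](c2cccnc2)[CH:2]=[O:5])cc1`. As drawn, from left to right, this step is a Chapman rearrangement.

On the reactant side, C7 is a carbon of an unsubstituted phenyl ring, and each of its two ring neighbours carries a hydrogen. Its one partner outside the ring is O5, which has C2 as its other neighbour. C2 carries a single hydrogen, with a single bond to O5 and a double bond to N1. The second substituent on N1 is a pyridine ring, attached through a ring carbon meta to the ring nitrogen. The reactant is a phenyl imidate of formic acid, with the pyridine ring on the imidate nitrogen.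

On the product side, N1 has three carbon neighbours: C7 of the phenyl ring, the attachment carbon of the pyridine ring, and C2. O5 is now a terminal oxygen, and with C2 and its hydrogen it makes up a formyl group. The product is a formamide whose nitrogen bears both aromatic rings. The two molecules are isomers.

The new bond is C7-N1, and the bond that is gone is C7-O5: C7 passes from O5 to N1, the two ends of the chain O5, C2, N1. O5-C2 rises to a double bond. C2-N1 drops to a single bond.

The energies are electronic, in the gas phase; only the level of the energy changes: the geometries are those of B3LYP-D3(BJ)/def2-SVP; reaction energies are differences between the reactant and the product, each at its lowest located minimum. This step's reaction energy is -16.2 kcal/mol at M06-2X/def2-TZVP and -17.5 kcal/mol at ωB97M-V/def2-TZVP: a shift of -1.3 kcal/mol. Within the class, over 151 counted steps, shifts run from -1.7 kcal/mol to -0.7 kcal/mol in eight cases of ten, with a median of -1.2 kcal/mol; this step, one of those counted, lies inside that span. With a further step of this class in hand, the reaction energy at ωB97M-V/def2-TZVP is estimated as the one at M06-2X/def2-TZVP less 1.2 kcal/mol, usually to within 0.5 kcal/mol, as far as that span reaches from the median; it is the shift's spread that the margin measures: how near either level comes to the true value is another matter. This step by the rule: -16.2 kcal/mol less 1.2 kcal/mol comes to -17.4 kcal/mol, against -17.5 kcal/mol at ωB97M-V/def2-TZVP, 0.1 kcal/mol away, inside the margin.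

How often such an estimate holds was counted on some computed cases of the class; for further cases it may hold less often.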